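`C1CC1[N+:3](=[CH2:2])[O-:8].CO[C:6](C)=[CH2:7]`

Bonds to make, read straight off the drawing: C2-C7 and O8-C6, in `C1CC1[N+:3](=[CH2:2])[O-:8].CO[C:6](C)=[CH2:7]>>CO[C@@:6]1(C)[O:8][N:3](C2CC2)[CH2:2][CH2:7]1`. C2-N3 drops to a single bond, and so does C7-C6. No atom leaves either partner. The step drawn here, read from left to right, is a 1,3-dipolar cycloaddition of a nitrone to an alkene.

The left partner is `C1CC1[N+:3](=[CH2:2])[O-:8]`: N3 bears the formal positive charge and the cyclopropyl group, C2 is a methylene end double-bonded to N3, and O8 sits on N3 with the formal negative charge. The right partner is `CO[C:6](C)=[CH2:7]`: C7 is a methylene end double-bonded to C6, and C6 carries a methoxy group and a methyl group. C2 pairs with C7 and O8 pairs with C6, which ties the three atoms C2, N3, O8 to the two atoms C7, C6. The result is `CO[C@@:6]1(C)[O:8][N:3](C2CC2)[CH2:2][CH2:7]1`: a five-membered ring of O8, N3, C2, C7 and C6, with both formal charges gone. N3 keeps the cyclopropyl group, C6 keeps the methoxy and methyl groups, and C6 is now a stereocentre. N3 is bonded to O8 and to C2 on both sides of the drawing, and C6 is bonded to C7 on both sides, so the ring closes by the two new bonds alone. The path in the calculation is the exo one, with the methyl group on C6 as the reference group.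

Before any energy, the conventions for these notes: the setting, unless another is named: electronic energy, B3LYP-D3(BJ)/def2-SVP, the gas phase, with a barrier measured from the complex of the two partners. One more: bond orders are Wiberg bond orders in the IAO basis.

The atom pairs to watch along the path are C2 with C7 and O8 with C6. At 2% of the stretch of the path in which the bonds change, the electronic energy at B3LYP-D3(BJ)/def2-SVP in the gas phase is 4.8 kcal/mol above the complex of the two partners, with C2-C7 at 2.72 Å (bond order 0.06), O8-C6 at 2.64 Å (0.04).

Where does the transition state lie? The transition state is reached at 41% of the stretch of the path in which the bonds change. How high does it stand? The calculation gives a 13.4 kcal/mol barrier in electronic energy above the complex of the two partners at B3LYP-D3(BJ)/def2-SVP in the gas phase, next to a 17.5 kcal/mol barrier in electronic energy above the complex of the two partners at ωB97M-V/def2-TZVP//B3LYP-D3(BJ)/def2-SVP in the gas phase. How much of the bond change has been made there? The two forming bonds have made 35% of their change in bond order at the transition state, on average: by that measure (under 40% early, over 60% late) it is early; where it lies on the way, in per cent of the stretch, is another measure. The path runs in one stage.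

Back to the same pairs, C2 with C7 and O8 with C6, on the product side of the transition state. At 74% of the stretch of the path in which the bonds change, the electronic energy at B3LYP-D3(BJ)/def2-SVP in the gas phase is 3.1 kcal/mol below the complex of the two partners, with C2-C7 at 1.63 Å (bond order 0.91), O8-C6 at 1.98 Å (0.56). At 74% of that stretch the path is not yet at its end: the energy there lies 22.2 kcal/mol above the minimum at the product end of the path. The step has a -25.3 kcal/mol reaction energy in electronic energy between the minima at the two ends of the path at B3LYP-D3(BJ)/def2-SVP in the gas phase.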